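The forecaster could see the two reactants, `O=[CH:3][NH2:5]` and `C#C[C:7](N)=[O:1]`, the two products, `O=[C:3]=[NH:5]` and `C#C[CH:7](N)[OH:1]`, and the bonds that change. It saw no energy, no length and no bond order of the saddle point.

What do the drawn structures say by themselves? C3 carries H3 and is bonded to N5, which carries H5. In the other reactant C7 is double-bonded to O1 and bears an amino group and an ethynyl group. Between reactants and products C3-H3 breaks and N5-H5 breaks, while C7-H3 forms and H5-O1 forms. C7-O1 drops to a single bond, and C3-N5 rises to a double bond. The six reacting atoms C3, H3, C7, O1, H5 and N5 make up a ring at the transition state.

How high did the forecaster think the barrier would be? The forecaster reasoned that C7 should accept H3 poorly, because the amino group donates into it. It thought that the ethynyl group would help somewhat. The forecaster judged the bond from C3 to H3 to be strong and reluctant to give up its hydrogen as a hydride. It reasoned from related double hydrogen transfers to carbonyl groups, and it expected attraction between the two partners at the transition state to take a little off the value.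

Where did it expect the transition state to lie? The forecaster argued that two amide groups would be sacrificed for a weak tetrahedral product and a cumulene that should repay only part of the loss. It concluded that the transition state would be late.

What did it expect of H5? The forecaster reasoned that O1 would take on negative charge as H3 arrives at C7, and that O1 would so pull H5 over. In a late transition state it expected H5 to sit nearer to O1 than to N5.

Bond orders (Wiberg, IAO basis) and IAO charges are ours, at B3LYP-D3(BJ)/def2-SVP on the geometries of the RGD1 data set. The saddle point and the energies are that set's own: electronic energies at B3LYP-D3/TZVP in the gas phase, each side as the set optimised it, each molecule on its own. The set assigned the saddle point to this reaction with a trained classifier, and it reports no path followed from it at a DFT level.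

How high is the barrier? The calculation gives a 48.5 kcal/mol barrier above the separate reactants. On that height, the blind forecast of 50.0 kcal/mol for the barrier lies 1.5 kcal/mol over the calculated value and counts as a hit.

What do the other two energies look like? The products stand at a reaction energy that comes to 19.8 kcal/mol. For the back reaction there is a 28.8 kcal/mol reverse barrier above the separate products.

Where is H3 in the ring? The saddle point has a C3-H3 distance of 1.34 Å at the transition state and a C7-H3 distance of 1.39 Å. In bond order, C3-H3 has made 49% of its change in bond order, and C7-H3 has made 47% of its change in bond order.

Where is H5? The optimised structure shows an H5-O1 distance of 1.07 Å. The forecast of 1.15 Å for H5-O1 is 0.08 Å longer than the calculated value and counts as a hit. On the nitrogen side the same structure has an N5-H5 distance of 1.48 Å. For this second length, the forecast of 1.35 Å for N5-H5 is 0.13 Å shorter than the calculated value and counts as a hit.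

How far have the two bonds of H5 come? The shares: H5-O1 has made 67% of its change in bond order, and N5-H5 has made 67% of its change in bond order. Set against the bonds of H3, at the transition state, H5-O1 is further along than C7-H3, and at the transition state, N5-H5 is further along than C3-H3.

What of the four bonds as a group? On average the four forming and breaking bonds stand at 58% of their change in bond order at the transition state. As to the position of the transition state, the blind forecast that the transition state would be late does not hold: the saddle point is central.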